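Look at what you are given, `C[C:7](=[CH2:9])[C:3](N)(O)[NH:1]C>>C[C:7]1([NH:1]C)[CH2:9][C:3]1(N)O`: C3 carries an amino group, a hydroxyl group and N1, N1 carries a methyl group and one hydrogen, and the neighbour of C3 is C7, which bears a methyl group and a double bond to the methylene end C9. What changes in this step is this: a carbon-carbon bond forms, a carbon-nitrogen bond forms, a carbon-nitrogen bond breaks and a carbon-carbon double bond becomes a single bond; the class of this step holds steps that start from one molecule, taken from two public data sets and computed anew, that share one pattern of such changes with it. The class takes in which changing bonds share an atom and leaves out all else in a structure; in size the members go up to 10 non-hydrogen atoms. What is the reactant, then? You have one open-chain molecule, an alkene with three heteroatom substituents on the carbon C3 beside it. Which bonds change between your labelled atoms? C3-N1 breaks, and N1 is taken up by C7, where the new bond N1-C7 forms. The methylene end C9 is joined to C3, where C3-C9 forms, and C7-C9 drops to a single bond. All of this happens in the same step, and at the saddle point the reacting atoms form a ring of four atoms. What is new in the product? You now have a ring of three carbons, C3, C7 and C9. C3 bears the amino and hydroxyl groups, C7 bears the methyl group and the methylamino nitrogen N1, and C9 is the ring methylene. Geometries from B3LYP-D3(BJ)/def2-SVP; on them electronic energies in the gas phase, barriers from the minimum at the reactant end of the path. 83.2 kcal/mol at M06-2X/def2-TZVP, 82.7 kcal/mol at ωB97M-V/def2-TZVP: this step's barrier moves by -0.5 kcal/mol between the two. In its class, 182 steps computed alike, the same change comes to -1.1 kcal/mol in the median and to between -2.2 kcal/mol and -0.2 kcal/mol in eight of ten: this step lies inside that span. Take the barrier at M06-2X/def2-TZVP of a next step computed alike and add the median of its class; the barrier at ωB97M-V/def2-TZVP should lie within 1.1 kcal/mol of that: it held in eight of ten or more of these steps. With nothing added this step's barriers at M06-2X/def2-TZVP and at ωB97M-V/def2-TZVP lie 0.5 kcal/mol apart; the sum with the median, 82.1 kcal/mol, is 0.6 kcal/mol off, within the allowance; here the barrier at M06-2X/def2-TZVP taken as it is lies nearer than the sum. This step belongs to the 182 steps counted.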